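I start from the drawn step: `CN(C)C(=O)[CH2:6][C:8](C)(C)[S@@:3](C)=[O:1]>>CN(C)C(=O)[CH:6]=[C:8](C)C.C[S:3][OH:1]`. H6-O1 has to form, H6-C6 has to break and C8-S3 has to break.

Now I read the atoms. C6 carries H6, a second hydrogen, the dimethylamide carbonyl group and C8. C8 carries two methyl groups, C6 and S3. S3 carries a methyl group and O1. So H6 has to travel from C6 to O1, and S3 leaves C8 with O1 still attached. C6-C8 rises to a double bond, and S3-O1 drops to a single bond. The right side holds two molecules: one with the double bond between C6 and C8, and one in which the former H6 sits on O1, O1 on S3, and a methyl group on S3.

The step drawn here, read from left to right, is a sulfoxide syn elimination.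

In the transition state, the amide carbonyl group is s-cis to the forming C6-C8 double bond. The saddle point and the minima on both sides were optimised at B3LYP-D3(BJ)/def2-SVP, in the gas phase. Every other level is a single point on those geometries.

That leaves me with open questions. How high is this barrier at each level? How far does the number differ from one level to the next? What does the dispersion term do? Where does the reaction energy land at each level?

The setting, unless another is named: electronic energy, B3LYP-D3(BJ)/def2-SVP, the gas phase, with a barrier measured from the minimum at the reactant end of the path.

I take the shifts before the barriers themselves, and the dispersion term comes up for me straight away. At B3LYP-D3(BJ)/def2-SVP, in electronic energy, the D3(BJ) dispersion term moves the barrier, counted from the minimum at the reactant end of the path, by 0.5 kcal/mol: the two values count as about the same.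

Now I step to another functional and another basis set. In electronic energy in the gas phase, the change from B3LYP-D3(BJ)/def2-SVP to ωB97M-V/def2-TZVP//B3LYP-D3(BJ)/def2-SVP raises the barrier, counted from the minimum at the reactant end of the path, by 10.2 kcal/mol.

One further level remains. In electronic energy in the gas phase, the change from B3LYP-D3(BJ)/def2-SVP to ωB97X-D/6-311+G(d,p)//B3LYP-D3(BJ)/def2-SVP raises the barrier, counted from the minimum at the reactant end of the path, by 6.3 kcal/mol.

Shifts alone give me no heights, so I write the barriers down now, in the same order. The step starts from a 15.8 kcal/mol barrier at B3LYP-D3(BJ)/def2-SVP in the gas phase, in electronic energy, above the minimum at the reactant end of the path.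

With the dispersion term removed, I note a 15.3 kcal/mol barrier at B3LYP/def2-SVP//B3LYP-D3(BJ)/def2-SVP in the gas phase, in electronic energy, above the minimum at the reactant end of the path.

The calculation then gives a 26.0 kcal/mol barrier at ωB97M-V/def2-TZVP//B3LYP-D3(BJ)/def2-SVP in the gas phase, in electronic energy, above the minimum at the reactant end of the path.

I finish the barriers with a 22.1 kcal/mol barrier at ωB97X-D/6-311+G(d,p)//B3LYP-D3(BJ)/def2-SVP in the gas phase, in electronic energy, above the minimum at the reactant end of the path.

Now the two ends of the path, the drawn left side against the two molecules on the right. I begin with a -2.3 kcal/mol reaction energy at B3LYP-D3(BJ)/def2-SVP in the gas phase, in electronic energy, between the minima at the two ends of the path.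

Next I note a -5.5 kcal/mol reaction energy at B3LYP/def2-SVP//B3LYP-D3(BJ)/def2-SVP in the gas phase, in electronic energy, between the minima at the two ends of the path.

After that I write a 7.0 kcal/mol reaction energy at ωB97M-V/def2-TZVP//B3LYP-D3(BJ)/def2-SVP in the gas phase, in electronic energy, between the minima at the two ends of the path.

I close with a 0.0 kcal/mol reaction energy at ωB97X-D/6-311+G(d,p)//B3LYP-D3(BJ)/def2-SVP in the gas phase, in electronic energy, between the minima at the two ends of the path.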